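What could the forecaster see, and what not? It saw the reactant `C[CH2:5][NH:2][N:3]=[O:6]`, the product `[H]/[N:2]=[N:3]/[O:6][CH2:5]C`, and the list of bonds that change. It saw no energy, no length and no bond order. The drawn structures say this much: the ethyl group is bonded through C5 to N2 in the reactant and to O6 in the product. C5-N2 breaks and C5-O6 forms. The reacting atoms C5, N2, N3 and O6 form a ring of four atoms at the transition state.

How would one reason from there? The forecaster reasoned that a saturated carbon could not bridge two atoms as easily as a hydrogen atom could. It expected the ethyl group to come almost loose above the three-atom unit, with both partial bonds stretched and the barrier high. The forecaster thought that the three-atom unit could take up some charge separation, and that the methyl group on C5 should help a little. That help was expected to keep the barrier somewhat below the cost of simply breaking the bond to nitrogen. On the geometry, the forecaster argued that the small ring should force both distances to stretch by like amounts, so that the carbon would sit roughly between its two partners. The forecaster concluded that the transition state would be central.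

What must be known before any number is trusted? Whose calculation it is, and of what kind.

The saddle point and the energies are the RGD1 data set's: electronic energies at B3LYP-D3/TZVP in the gas phase, each side as the set optimised it. The set assigned the saddle point to this reaction with a trained classifier and reports no path followed from it at a DFT level. Bond orders (Wiberg, IAO basis) and IAO charges are ours, at B3LYP-D3(BJ)/def2-SVP on the set's geometries.

Where does C5 stand relative to oxygen? The optimised saddle point has C5-O6 measuring 2.23 Å at the transition state. On that distance: the forecast of 2.10 Å for C5-O6 came out 0.13 Å too short, which counts as a hit. And relative to nitrogen? The same structure shows C5-N2 measuring 2.26 Å. The forecast of 2.12 Å for C5-N2 came out 0.14 Å too short, which counts as a hit.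

A length alone does not say how much bonding remains, so what do the bond orders say? The analysis finds C5-O6 with a bond order of 0.36 and C5-N2 with a bond order of 0.37. The two bonds inside the three-atom unit come out as N2-N3 with a bond order of 1.64 and N3-O6 with a bond order of 1.42. How far has each of the forming and breaking bonds changed? As shares of the change: C5-O6 stands at 38% of its change in bond order, and C5-N2 stands at 63% of its change in bond order. Averaged, the two forming and breaking bonds have made 50% of their change in bond order on average. As to the look of the saddle point, the blind forecast that the transition state would be central holds: the transition state is central.

What remains is the energy. How do the two sides compare? The computed result is a reaction energy that comes to 7.0 kcal/mol. How high is the way back? The reverse reaction faces a 44.5 kcal/mol reverse barrier above the product. And how high is the forward climb? The calculation gives a 51.4 kcal/mol barrier above the reactant. Against this figure, the blind forecast of 68.0 kcal/mol for the barrier came out 16.6 kcal/mol too high.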